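Which bonds have to be made and broken in `C[C@@H:5]1[CH:8]=[C:7](OC(F)(F)F)[O:1]1>>C/[CH:5]=[CH:8]/[C:7](OC(F)(F)F)=[O:1]`, read from left to right?

The bond that has to break is O1-C5, the ring bond between the oxygen and the carbon that carries the methyl group. O1-C7 rises to a double bond, C8-C5 rises to a double bond, and C7-C8 drops to a single bond. The step drawn here, read from left to right, is a four-electron ring opening of a 2H-oxete.

The molecule on the left is a four-membered ring of one oxygen and three carbons, with a double bond between two of the carbons. C5 is a stereocentre that bears the methyl group and one hydrogen. C8 bears one hydrogen. C7 bears the trifluoromethoxy group. The molecule on the right is an open chain, the trifluoromethyl ester of a four-carbon acid with a double bond in its chain. C7 is the carbonyl carbon of that ester, O1 is its carbonyl oxygen, and the trifluoromethoxy group remains its other oxygen partner. C8 and C5 are the two alkene carbons, each with one hydrogen. The drawing places the methyl group on C5 and the ester carbon C7 on C8, trans to each other across that double bond.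

The geometries come from B3LYP-D3(BJ)/def2-SVP and stay the same at both levels; the energies are electronic, in the gas phase; a reaction energy is the difference between the reactant and the product, each at its lowest located minimum. This step's reaction energy is -41.3 kcal/mol at B3LYP-D3(BJ)/def2-SVP and -37.7 kcal/mol at ωB97M-V/def2-TZVP; that is a shift of +3.6 kcal/mol. Over 319 counted steps of this class, the median shift is +4.3 kcal/mol and eight of ten fall between +2.6 kcal/mol and +5.8 kcal/mol; among those counted, this step lies inside that span. As to a further step of the class, the class's rule gives that step's reaction energy at ωB97M-V/def2-TZVP as the one at B3LYP-D3(BJ)/def2-SVP plus 4.3 kcal/mol, allowing 1.7 kcal/mol, that span's farthest reach from its median; that margin is on the change of level alone. For this step the rule yields -41.3 kcal/mol plus 4.3 kcal/mol, that is -37.0 kcal/mol; the calculation at ωB97M-V/def2-TZVP has -37.7 kcal/mol, a gap of 0.7 kcal/mol, inside the margin.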